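At what distance do the two chain ends stand when this ring closure reaches its saddle point?

The step as drawn is `CC(C)(C)[C:1]#[N+:4][CH-:7]/[C:2](C)=[N:9]/C>>CC(C)(C)[c:1]1[n:9](C)[c:2](C)[cH:7][n:4]1`. As drawn, from left to right, this step is a ring closure of a C-imidoyl nitrile ylide to an imidazole. The open chain runs from C1, which carries the tert-butyl group, through N4 and C7 to C2, which carries a methyl group, and on to N9, which carries the other methyl group. N4 is drawn cationic and C7, with its single hydrogen, anionic. The product is drawn as a five-membered ring. C1 and N9 are the chain ends that must meet, and C1-N9 is the one bond that forms; no bond is drawn as breaking. The other changes lie along the chain: C2-N9 drops to a single bond, C7-C2 rises to a double bond, and C1-N4 drops from a triple to a double bond.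

Charges are IAO charges and bond orders are Wiberg bond orders in the IAO basis, at B3LYP-D3(BJ)/def2-SVP. Three questions are open. How close are C1 and N9 at the transition state? How far has each bond moved by then? Does charge pass between the two closing atoms?

The optimised transition state has a C1-N9 distance of 2.68 Å at the transition state, against a C1-N9 distance of 1.39 Å at the product end of the path. The computed bond orders for the new link give C1-N9 with a bond order of 0.16 at the transition state, and C1-N9 stands at 7% of its change in bond order. Along the chain, the same structure has C1-N4 with a bond order of 2.09, C2-N9 with a bond order of 1.71 and C7-C2 with a bond order of 1.15. This is an early transition state.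

On the question of charge, the nitrogen end of the closure has a charge of -0.34 e on N9 at the reactant end of the path and a charge of -0.34 e on N9 at the transition state. The carbon end has a charge of 0.01 e on C1 at the reactant end of the path and a charge of 0.07 e on C1 at the transition state.

How high is the climb to this point? What follows is free energy (harmonic, 1 M) at ωB97X-D/def2-TZVP on geometries from B3LYP-D3(BJ)/def2-SVP in the gas phase wherever nothing else is named, with each barrier counted from the minimum at the reactant end of the path. The computed path has a barrier in free energy (harmonic, 1 M) above the minimum at the reactant end of the path at ωB97X-D/def2-TZVP//B3LYP-D3(BJ)/def2-SVP in the gas phase that comes to 2.2 kcal/mol. Where does the step end? It ends with a reaction energy of -57.9 kcal/mol in free energy (harmonic, 1 M) between the minima at the two ends of the path at ωB97X-D/def2-TZVP//B3LYP-D3(BJ)/def2-SVP in the gas phase.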